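Both sides of the step share one set of bonds and one stereocentre, those of `Clc1c(ccc(N2C[CH2:5][N:6]([C:3](=[O:2])[CH:4](Cl)Cl)[CH2:1][C@H]2C(=O)NCc2cccs2)c1)Cl`. A piperazine ring carries a dichlorophenyl group on one nitrogen, and the ring carbon beside that nitrogen, the stereocentre, holds a secondary amide with a thienylmethyl group. The other ring nitrogen, N6, bears a dichloroacetyl group, whose carbonyl carbon C3 holds the oxygen O2 and the dichloromethyl carbon C4. The step is a turn around the carbon-nitrogen bond of a tertiary amide. The turning part is the dichloroacetyl group, and the ring methylene carbons C1 and C5 flank N6 on either side of the bond C3-N6. The energies and geometries rest on OrbMol v2 (a neural network potential). The drawing leaves several matters open. Which ring carbon faces O2 at each end of the turn? What path do C1 and C5 take past the carbonyl group? Does N6 stay planar on the way, and what becomes of the bonds at C3? How tall is the barrier, and do the two ends differ in energy?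

The torsions settle the first of these. In the first minimum C1 stands on the side of O2, and in the second minimum C5 does. The torsion angle O2-C3-N6-C1 is about 5° in the first minimum, 63° at the saddle point and about -175° in the second minimum. In the first minimum the torsion angle O2-C3-N6-C5 is about 180°, at the transition state -62°, in the second minimum about 5°. At the transition state C1 and C5 straddle the carbonyl plane and lean toward O2. The angle sum at N6 goes from 360° in the first minimum to about 335° in the transition state and to 360° in the second minimum. The three bonds at C3 complete the picture. In the first minimum C3-N6 is 1.35 Å, at the transition state 1.42 Å, in the second minimum 1.35 Å. C3-O2 moves from 1.22 Å through 1.20 Å at the saddle to 1.22 Å. C3-C4 passes from 1.53 Å in the first minimum to 1.52 Å in the transition structure and to 1.53 Å in the second minimum. OrbMol v2 aims to copy ωB97M-V in def2-TZVPD. Energies follow for the same three points. Gas-phase electronic energy is meant, counted from the starting form, except where stated. The path over the turn passes through a saddle point 16.0 kcal/mol above the start in electronic energy. The barrier is that of a single starting conformer. Thermal treatment of the same path gives 15.4 kcal/mol as the free energy of activation at 298 K and one atmosphere (low modes after Grimme). The end lies at 0.7 kcal/mol in electronic energy against the start, which counts as level. In free energy at 298 K, end minus start is 0.7 kcal/mol. Only one of the two paths over the top was followed.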